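`Clc1ccc([C:7]2=[CH:5][CH2:8]C[CH2:4]2)cc1`

Notes on this step, from the drawing. The ring carbon C7 carries the para-chlorophenyl group and is the substituted end of the ring double bond. C5, the other end of that double bond, holds one hydrogen. Next to C5 stands C8, a methylene carbon, and H8 is one of its two hydrogens. Next to C7 stands C4, also a methylene carbon, and H4 is one of its two hydrogens. One further methylene carbon, with no label, links C8 to C4. So the two hydrogens H8 and H4 stand on the two carbons that flank the double bond, one on each side.

The step as drawn: `Clc1ccc([C:7]2=[CH:5][CH2:8]C[CH2:4]2)cc1>>Clc1ccc([C:7]2=[CH:4]C[CH:8]=[CH:5]2)cc1.[H][H]`.

The step drawn here, read from left to right, is a loss of dihydrogen from a five-membered ring (a 1,4-elimination across the ring).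

Now the two sides against each other. H8-H4 forms, and H8-C8 and C4-H4 break. C8-C5 rises to a double bond, C7-C4 rises to a double bond, and C5-C7 drops to a single bond. On the right, C4 and C8 each keep one hydrogen, C5 still has its own, and C7 still has the aryl group. The unlabelled carbon is a methylene group on both sides of the arrow. The two double bonds of the right-hand ring stand on either side of C5-C7.

What is open? How high is the top of the path? Where along the path does the transition state lie? How far above the product end does that top stand? And do H8-C8 and C4-H4 change together, or one after the other?

Some ground rules for the numbers. The level is B3LYP-D3(BJ)/def2-SVP in the gas phase and the energies are given in electronic energy, unless something else is named; a barrier is counted from the minimum at the reactant end of the path. The bond orders are of Wiberg's kind, in the IAO basis.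

Now along the path. The things to look at are the two hydrogens H8 and H4, with their contacts to each other and to C8 and C4. At 8% of the stretch of the path in which the bonds change the electronic energy at B3LYP-D3(BJ)/def2-SVP in the gas phase is 32.1 kcal/mol above the minimum at the reactant end of the path, with H8-H4 at 1.50 Å (bond order 0.06), H8-C8 at 1.25 Å (0.83), C4-H4 at 1.22 Å (0.85).

Next, the top of the path. How high is it? The calculation gives a barrier of 61.2 kcal/mol in electronic energy above the minimum at the reactant end of the path at B3LYP-D3(BJ)/def2-SVP in the gas phase, and beside it stands a barrier of 64.5 kcal/mol in electronic energy above the minimum at the reactant end of the path at ωB97M-V/def2-TZVP//B3LYP-D3(BJ)/def2-SVP in the gas phase.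

And where does that top lie? The transition state comes at 41% of the stretch of the path in which the bonds change. Judged by how far the bond changes have come, the transition state is central.

The same three bonds are the ones to read at that spot. At 41% of the stretch of the path in which the bonds change the electronic energy at B3LYP-D3(BJ)/def2-SVP in the gas phase is 61.2 kcal/mol above the minimum at the reactant end of the path, with H8-H4 at 0.99 Å (bond order 0.49), H8-C8 at 1.59 Å (0.38), C4-H4 at 1.56 Å (0.40). At 41% of that stretch the path is not yet at its end: the energy there lies 29.1 kcal/mol above the minimum at the product end of the path. The step as a whole carries a 32.1 kcal/mol reaction energy in electronic energy between the minima at the two ends of the path at B3LYP-D3(BJ)/def2-SVP in the gas phase.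

What about the two bonds that break, do they keep pace? Along the path H8-C8 and C4-H4 change together. And how do they compare at the saddle point itself? At the transition state, H8-C8 and C4-H4 are about equally far along. Where does each one reach its midpoint? H8-C8 is half changed at 36% of the stretch of the path in which the bonds change, and C4-H4 is half changed at 37% of that stretch.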